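Six atoms form the ring of reacting atoms at the saddle point of `C/[CH:7]=[CH:5]/[CH:2]=[CH2:8].Brc1ccc(C[CH:1]=[O:3])cc1>>C[C@@H:7]1[CH:5]=[CH:2][CH2:8][C@H:1](Cc2ccc(Br)cc2)[O:3]1`. Going round it, they are C8, C2, C5, C7, O3 and C1.

As drawn, from left to right, this step is a hetero-Diels-Alder reaction of a diene with a heterodienophile.

Which bonds differ between the two sides as drawn? C8-C1 and C7-O3 are the two new bonds. The first joins the chain end C8 to the carbonyl carbon C1. The second joins C7, which carries the methyl group, to the carbonyl oxygen O3. C2-C5 rises to a double bond, while C8-C2, C5-C7 and C1-O3 each drop to a single bond.

Where do the structures of this step come from? The saddle point and the minima on both sides were optimised at B3LYP-D3(BJ)/def2-SVP in the gas phase, and every other level here is a single point on those geometries. That leaves three open questions. How high is the barrier at each level? What is the reaction energy at each level? How large is the shift from one level to the next?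

Unless the sentence names something else, read every energy as electronic energy at B3LYP-D3(BJ)/def2-SVP in the gas phase and every barrier as measured from the separated molecules.

What does the level of the geometry itself give? For the saddle point, the calculation finds a barrier of 13.8 kcal/mol at B3LYP-D3(BJ)/def2-SVP in the gas phase, in electronic energy, above the separated molecules. The step as drawn carries a reaction energy of -28.9 kcal/mol at B3LYP-D3(BJ)/def2-SVP in the gas phase, in electronic energy, between the separate, relaxed molecules of the two sides.

What part of that barrier belongs to the dispersion term? At B3LYP-D3(BJ)/def2-SVP, in electronic energy, the D3(BJ) dispersion term lowers the barrier, counted from the separated molecules, by 12.3 kcal/mol.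

What does B3LYP/def2-SVP give for this saddle point? Single points on those geometries come to a barrier of 26.1 kcal/mol at B3LYP/def2-SVP//B3LYP-D3(BJ)/def2-SVP in the gas phase, in electronic energy, above the separated molecules. For the step as drawn, they come to a reaction energy of -21.1 kcal/mol at B3LYP/def2-SVP//B3LYP-D3(BJ)/def2-SVP in the gas phase, in electronic energy, between the separate, relaxed molecules of the two sides.

And what does M06-2X/def2-TZVP give, on the same structures? Here the saddle point stands at a barrier of 20.5 kcal/mol at M06-2X/def2-TZVP//B3LYP-D3(BJ)/def2-SVP in the gas phase, in electronic energy, above the separated molecules. The two sides of the step are separated by a reaction energy of -29.8 kcal/mol at M06-2X/def2-TZVP//B3LYP-D3(BJ)/def2-SVP in the gas phase, in electronic energy, between the separate, relaxed molecules of the two sides.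

How large is the shift against the level of the geometry? Set against B3LYP-D3(BJ)/def2-SVP, M06-2X/def2-TZVP//B3LYP-D3(BJ)/def2-SVP raises the barrier, counted from the separated molecules, by 6.7 kcal/mol; both barriers are in electronic energy in the gas phase.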